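Question: for the endo addition of a brominated enal to cyclopropene, what barrier and what transition-state geometry would one forecast from the drawn structures alone, and what does the calculation give?

The forecaster could see the structures, the list of bonds that change, the level and the medium; it could see no number of the calculation. The reaction is `Br[C:4](=[CH2:8])[CH:9]=[O:3].C1[CH:2]=[CH:6]1>>Br[C:4]1=[CH:9][O:3][C@H:6]2C[C@H:2]2[CH2:8]1`. To name the molecules: partner A is `[CH2:8]=[C:4](Br)[CH:9]=[O:3]`, which bears O3, C4, C8 and C9, and partner B is `[CH:6]1=[CH:2]C1`, which bears C2 and C6. As drawn, C8-C2 forms and O3-C6 forms, so a six-membered ring containing oxygen closes, fused to the three-membered ring that stays. Inside the enal, C8-C4 drops to a single bond, C4-C9 rises to a double bond, and C9-O3 drops to a single bond. In the three-membered ring, C2-C6 drops to a single bond.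

The forecaster reasoned that the bromine and the carbonyl group pull electron density out of the enal and push its empty orbital down. It reasoned that the main interaction would then run from the filled orbital of cyclopropene into the enal. The forecaster thought that the filled orbital of cyclopropene sits high, and that energy stored in the small ring would be released as its two trigonal carbons turn tetrahedral. The barrier was therefore expected to lie below that of a plain alkene with the same enal. The forecaster argued that a reaction giving off energy in this way should have an early transition state, and that both new bonds should still be long there. It reasoned that the carbon-carbon contact carries the main orbital overlap, so that contact should be the shorter of the two and the carbon-oxygen contact the longer.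

Now the calculation, beginning with geometry. The reacting atoms form a ring of six atoms at the endo saddle point, which has a single imaginary frequency of 394i cm-1. The optimised structure shows a C8-C2 distance of 2.13 Å at the transition state. The forecast of 2.20 Å for C8-C2 was 0.07 Å too long, which counts as a hit. The second contact appears with an O3-C6 distance of 2.30 Å. On this carbon-oxygen separation: the forecast of 2.45 Å for O3-C6 was 0.15 Å too long, which counts as a hit.

The next question is how far the bonds have come. A convention is needed: by bond order is meant the Wiberg bond order in the IAO basis, by charge the IAO charge, at B3LYP-D3(BJ)/def2-SVP. By that measure, C8-C2 has covered 36% of the way to its product bond order at the transition state, and O3-C6 has covered 20% of the way to its product bond order. For the pair, the two forming bonds have made 28% of their change in bond order on average. As to the position of the saddle point, the blind forecast that the transition state would be early holds: the saddle point is early.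

Last comes the energy, with its convention: unless something else is named, an energy here is an electronic energy at ωB97M-V/def2-TZVP on geometries from B3LYP-D3(BJ)/def2-SVP in the gas phase, and a barrier is counted from the separated molecules. Across the functionals tried, the barrier in electronic energy above the separated molecules in the gas phase, always with the saddle point and the minima on both sides as optimised at B3LYP-D3(BJ)/def2-SVP, comes to 4.4 kcal/mol at B3LYP-D3(BJ)/def2-SVP, 11.1 kcal/mol at B3LYP/6-31G(d), 10.7 kcal/mol at M06-2X/def2-TZVP, 11.9 kcal/mol at ωB97X-D/def2-TZVP and 10.9 kcal/mol at ωB97M-V/def2-TZVP. Regarding that final value, the blind forecast of 13.5 kcal/mol for the barrier in electronic energy above the separated molecules at ωB97M-V/def2-TZVP//B3LYP-D3(BJ)/def2-SVP in the gas phase was 2.6 kcal/mol too high.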